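`c1ccc(CC[C:3]#[CH:8])cc1.C[BH:7]C`

Student: How does this borane get across the triple bond, and how high is the barrier on the way?

Tutor: Start with what is drawn. C8 is the terminal carbon of the triple bond and carries a hydrogen of its own. C3, at the other end of that bond, carries a chain of two methylene groups leading to a phenyl ring. B7 carries two methyl groups and H7. Written out, the step is `c1ccc(CC[C:3]#[CH:8])cc1.C[BH:7]C>>C[B:7](C)/[CH:8]=[CH:3]/CCc1ccccc1`. As drawn, from left to right, this step is a hydroboration of an alkyne by a free monomeric borane, boron and hydrogen adding to one side over four centres. Reading the two sides, C8-B7 and C3-H7 form, and B7-H7 breaks.

Now think ahead from those structures alone, as a forecaster did. The forecaster reasoned that the empty orbital on boron would draw on the pi electrons and tighten toward C8. It expected C8-B7 to change earlier, with H7 only leaning toward C3 at the transition state. The hydrogen transfer was expected to finish on the same descent, so the path should run as one stage through one transition state. The forecaster judged the reaction strongly exothermic, so the transition state should lie early. The forecaster guessed a figure for the barrier from the two small methyl groups on boron.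

Now to the path itself. What follows is electronic energy at B3LYP-D3(BJ)/def2-SVP in the gas phase wherever nothing else is named, with each barrier counted from the complex of the two partners. The charges are IAO charges and the bond orders are of Wiberg's kind, in the IAO basis. Keep your eye on B7, C3, C8 and H7: 25% into the stretch of the path in which the bonds change, the electronic energy at B3LYP-D3(BJ)/def2-SVP in the gas phase stands at 4.0 kcal/mol above the complex of the two partners; C8-B7 is 1.84 Å long (bond order 0.47), C3-H7 is 2.05 Å long (0.06), B7-H7 is 1.23 Å long (0.85).

Where does the transition state lie? The transition state comes at 32% of the stretch of the path in which the bonds change. Concerning where that saddle point sits, the blind forecast that the transition state would be early holds: judged by how far the bond changes have come at the transition state, 29% on average (under 40% early, over 60% late), the transition state is early; the per cent of the stretch says where it lies on the way, which is another measure.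

How high is it? The calculation gives a 5.3 kcal/mol barrier in electronic energy above the complex of the two partners at ωB97M-V/def2-TZVP//B3LYP-D3(BJ)/def2-SVP in the gas phase. The path's own profile has a 4.5 kcal/mol barrier in electronic energy above the complex of the two partners at B3LYP-D3(BJ)/def2-SVP in the gas phase. The blind forecast of 7.0 kcal/mol for the barrier in electronic energy above the complex of the two partners at B3LYP-D3(BJ)/def2-SVP in the gas phase lies 2.5 kcal/mol over the calculated value.

Do C8-B7 and C3-H7 change together or one after the other? The blind forecast that C8-B7 would change before C3-H7 along the path holds: along the path C8-B7 changes before C3-H7. C8-B7 reaches half of its change at 32% of the stretch of the path in which the bonds change, and C3-H7 reaches half of its change at 47% of that stretch. The blind forecast that the path would run in one stage holds: along the path the bonds change in one stage.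

Now take C8-B7, C3-H7 and B7-H7 again, on the other side of the transition state: 98% into the stretch of the path in which the bonds change, the electronic energy at B3LYP-D3(BJ)/def2-SVP in the gas phase stands at 30.4 kcal/mol below the complex of the two partners; C8-B7 is 1.57 Å long (bond order 0.98), C3-H7 is 1.11 Å long (0.90), B7-H7 is 2.13 Å long (0.04). At 98% of that stretch the path is not yet at its end: the energy there lies 18.2 kcal/mol above the minimum at the product end of the path. For the step as a whole, the calculation has a reaction energy in electronic energy between the minima at the two ends of the path at B3LYP-D3(BJ)/def2-SVP in the gas phase that comes to -48.6 kcal/mol.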